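`C[C:8](C)=[N+:2](C1CC1)[BH3-:3]>>C[CH:8](C)[N:2](C1CC1)[BH2:3]`

`C[C:8](C)=[N+:2](C1CCCC1)[BH3-:3]>>C[CH:8](C)[N:2](C1CCCC1)[BH2:3]`

The two reactions shown share their class: either one, taken from left to right as drawn, is a hydride shift from boron to carbon in the Lewis adduct of a borane and an imine.

The cyclopropyl member and the cyclopentyl member share one reacting core. On the left-hand side of each stands a single molecule in which B3 carries three hydrogens, H3 among them, and is bonded to N2, while N2 is joined by a double bond to C8, which bears two methyl groups. N2 has a formal positive charge and B3 a formal negative charge. On the right-hand side of each stands again a single molecule, drawn with no formal charges: B3 keeps two hydrogens, and C8 now carries the former H3. The right-hand side has one bond that the left-hand side lacks, H3-C8. B3-H3 is lost, and C8-N2 drops to a single bond. The one group that differs from member to member is a ring of carbon atoms: three in the cyclopropyl member, five in the cyclopentyl member. On both sides of each reaction this ring sits on N2 itself, an atom whose bonds change, and is attached there through one ring carbon. B3 and C8 lie next to that point of attachment, across N2.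

The same structures, those optimised in the gas phase, are used in both media; lower means further towards the negative; at 1.0 kcal/mol or less apart, two reaction energies are too close to call; only the medium changes; the reaction energies stay electronic and at B3LYP-D3(BJ)/def2-SVP; right-hand side less left-hand side, taken between the reactant and the product, each at its lowest located minimum: that is either member's reaction energy.

In the gas phase the cyclopropyl member shows a reaction energy of -24.1 kcal/mol, the cyclopentyl member one of -22.6 kcal/mol; the two differ by 1.5 kcal/mol, with the cyclopropyl member the lower.

In a conductor-like polarizable continuum model of toluene the reaction energy of the cyclopropyl member is -20.1 kcal/mol and that of the cyclopentyl member -19.3 kcal/mol; neither is named as the lower, since 0.8 kcal/mol is too close to call.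

The difference, the cyclopentyl member's reaction energy less the cyclopropyl member's, is what a formal exchange would cost or give: the cyclopentyl member's reaction forwards together with the cyclopropyl member's backwards.

Putting the conductor-like model of toluene in place of the gas phase shifts the cyclopropyl member's reaction energy by +4.0 kcal/mol and the cyclopentyl member's by +3.3 kcal/mol; that takes the difference from +1.5 kcal/mol to +0.8 kcal/mol: a change of 0.7 kcal/mol.

For 115 pairs from 80 reactions of the class, the median shift of a reaction energy is 3.0 kcal/mol in size, the median change of a difference 0.4 kcal/mol; eight in ten differences change by 0.6 kcal/mol or less; 79 pairs can be ranked in the gas phase, and in the conductor-like model of toluene the ranking is unchanged in 72, reversed in none and lost, as too close, in 7; this pair is part of that count.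

On a further pair from this class, take the difference in the conductor-like model of toluene to be its value in the gas phase: within 0.6 kcal/mol of that value eight times out of ten; the ranking is kept in 72 of 79 ranked pairs; the 0.4 kcal/mol of a difference compares with 3.0 kcal/mol for a reaction energy on its own: at least double; agreement between the two settings is counted; the accuracy of the continuum model is a separate matter.

In this pair the difference changes by 0.7 kcal/mol, outside the rule's 0.6 kcal/mol; the ranking that can be given in the gas phase, with the cyclopropyl member lower, is too close to call in the conductor-like model of toluene.

How often such an estimate holds was counted on some computed cases of the class; for further cases it may hold less often.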